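How close can somebody get to the barrier and the transition state of this step from the drawing alone?

Let us begin with what the forecaster could see: the structures, the bonds that change, the level of theory and the medium. No number of the calculation was in view, neither an energy nor a length. Here is the step as drawn: `C[CH:5](C)[S:1][S@@:9](c1ccccc1Cl)=[O:7]>>C[C:5](C)=[S:1].Clc1ccccc1[S:9][OH:7]`. As drawn, from left to right, this step is a syn elimination of a thiosulfinate over five centres, giving a thiocarbonyl compound and a sulfenic acid.

Read the left side slowly. C5 carries two methyl groups and H5, and it is bonded to S1. S1 is joined to S9, and S9 holds O7 by a double bond and also bears the chlorophenyl ring, with the chlorine ortho to the sulfur. Now compare the right side. H5-O7 forms, H5-C5 breaks and S1-S9 breaks, while C5-S1 rises to a double bond and S9-O7 drops to a single bond. The atoms C5, H5, O7, S9 and S1 form a ring of five atoms at the transition state.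

From this drawing the forecaster built its case. The forecaster reasoned that O7 would reach back across that ring and take H5 from C5 while S1-S9 stretched and broke. It reasoned that such a concerted move should carry the bond changes forward together. The forecaster concluded that the transition state would be central.

For the height of the barrier, several influences had to be weighed. The forecaster thought the two methyl groups on C5 should stabilize the developing thiocarbonyl and ease the barrier. It reasoned that the weak sulfur-sulfur bond would need less energy to stretch than a carbon-sulfur bond. The forecaster expected the chlorophenyl group to make O7 a slightly poorer base and to stabilize the sulfenic acid, with the two effects roughly cancelling. The forecaster argued that a thiocarbonyl product would be less stable than an alkene and would keep the barrier from being very low. The forecaster inferred from all this a figure for the barrier and a stretched length for each of H5-C5 and S1-S9.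

Now we can turn to the calculation, starting with the energy. Unless something else is named, an energy here is a free energy (low modes after Grimme, 1 atm) at M06-2X/def2-TZVP on geometries from B3LYP-D3(BJ)/def2-SVP in the gas phase and a barrier is counted from the minimum at the reactant end of the path. For the climb from the thiosulfinate to the saddle point, the calculation gives a barrier that comes to 22.6 kcal/mol in free energy (low modes after Grimme, 1 atm) above the minimum at the reactant end of the path at M06-2X/def2-TZVP//B3LYP-D3(BJ)/def2-SVP in the gas phase. The blind forecast of 29.0 kcal/mol for the barrier in free energy (low modes after Grimme, 1 atm) above the minimum at the reactant end of the path at M06-2X/def2-TZVP//B3LYP-D3(BJ)/def2-SVP in the gas phase lies 6.4 kcal/mol over the calculated value. The two products at the other end of the path come with a 1.9 kcal/mol reaction energy in free energy (low modes after Grimme, 1 atm) between the minima at the two ends of the path at M06-2X/def2-TZVP//B3LYP-D3(BJ)/def2-SVP in the gas phase.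

Next, look at the bonds one at a time, beginning with the one that loses its hydrogen. The optimised structures have H5-C5 measuring 1.10 Å at the reactant end of the path and H5-C5 measuring 1.35 Å at the transition state. The forecast of 1.35 Å for H5-C5 is exactly the calculated value and counts as a hit. The same hydrogen is on its way to oxygen, and here the path shows H5-O7 measuring 1.25 Å and H5-O7 measuring 0.98 Å at the product end of the path. The sulfur-sulfur link comes next, with S1-S9 measuring 2.22 Å at the reactant end of the path and S1-S9 measuring 2.62 Å at the transition state. For this distance, the forecast of 2.60 Å for S1-S9 is 0.02 Å shorter than the calculated value and counts as a hit.

Lengths give one view of the saddle point, and bond orders and charges give another. By bond order is meant the Wiberg bond order in the IAO basis, by charge the IAO charge, at B3LYP-D3(BJ)/def2-SVP. Take the charges atom by atom. The migrating hydrogen has a charge of 0.15 e on H5 at the reactant end of the path and a charge of 0.24 e on H5 at the transition state. The oxygen that receives it has a charge of -0.80 e on O7 at the reactant end of the path and a charge of -0.65 e on O7 at the transition state. The sulfur that holds this oxygen has a charge of 0.98 e on S9 at the reactant end of the path and a charge of 0.71 e on S9 at the transition state.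

What about the bonds themselves? Around the hydrogen, the saddle point has a bond order of 0.44 for H5-O7 and a bond order of 0.43 for H5-C5. The bond order of S1-S9 at the transition state, 0.37, is smaller than that of H5-C5, 0.43. The remaining two bonds of the ring show a bond order of 1.34 for C5-S1 at the transition state and a bond order of 1.10 for S9-O7.

How far along is each bond that forms or breaks? H5-O7 has covered 54% of the way to its product bond order, and H5-C5 has covered 52% of the way to its product bond order. S1-S9 has covered 52% of the way to its product bond order. On average the three forming and breaking bonds stand at 52% of their change in bond order. The calculation assigns the step a synchronicity of 0.99 at the transition state. Along the path the bonds change in one stage. That brings us to the place of the saddle point on the path: the blind forecast that the transition state would be central holds: the transition state is central.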